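What the forecaster looked at first, and what we put on the board now, is this: `F[B:1](F)[CH2:2]/[CH:8]=[CH:6]/c1ccccn1>>F[B:1](F)[C@H:6](c1ccccn1)[CH:8]=[CH2:2]`. The forecaster thought at once of a boron atom with its two fluorines walking along a chain of three carbons. As drawn, from left to right, this step is a 1,3-borotropic shift of an allylboron compound.

Let us read the drawing slowly. On the left, B1 carries two fluorines and is bonded to the methylene end, C2. C2 is joined to C8, C8 is double-bonded to C6, and C6 carries a pyridine ring, attached at the position next to the ring nitrogen. On the right, B1 is bonded to C6, the carbon with the ring, and C2 has become the terminal carbon of a vinyl group. So B1-C6 forms, B1-C2 breaks, C2-C8 rises to a double bond and C8-C6 drops to a single bond.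

Now we stay with the forecaster for a moment. The forecaster reasoned that the two fluorines would donate lone-pair density into the empty p orbital on boron. It reasoned that this would weaken the ability of boron to engage the pi system midway through the shift and raise the barrier. The forecaster argued that the pyridine ring conjugates with C8-C6 in the reactant and that this conjugation would be lost in the product. That loss should pull the transition state somewhat toward the product. Against that, the forecaster argued that the ring would also help partial allylic delocalization at the transition state and favour a balanced bridging geometry. The forecaster concluded that the transition state would be central. It pictured both boron-carbon distances stretched and of similar length. It expected B1-C6 to be the slightly longer of the two, since the bond to the carbon bearing the ring should be intrinsically a little longer.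

Now we turn to the calculation. The path has a single stage. We begin with the bond that boron leaves. The optimised path starts from B1-C2 measuring 1.57 Å at the reactant end of the path and moves on to B1-C2 measuring 1.87 Å at the transition state. On this distance, the forecast of 2.15 Å for B1-C2 was 0.28 Å too long. Next we look across the chain to the bond that boron makes, and the saddle region has B1-C6 measuring 1.82 Å. The forecast of 2.20 Å for B1-C6 was 0.38 Å too long. B1-C6 at the transition state, 1.82 Å, is shorter than B1-C2, 1.87 Å. The new bond then settles at B1-C6 measuring 1.58 Å at the product end of the path.

Lengths are one ruler, and we want a second one. By bond order is meant the Wiberg bond order in the IAO basis, by charge the IAO charge, at B3LYP-D3(BJ)/def2-SVP. The two boron bonds stand at B1-C6 with a bond order of 0.51 at the transition state and B1-C2 with a bond order of 0.49. In the carbon chain we read C2-C8 with a bond order of 1.33 and C8-C6 with a bond order of 1.21. B1-C6 has covered 55% of the way to its product bond order, and B1-C2 has covered 50% of the way to its product bond order. The two forming and breaking bonds have made 53% of their change in bond order on average. As for the look of the saddle point, the blind forecast that the transition state would be central holds: this is a central transition state.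

Let us also write the charges in pairs on the board. Boron shows a charge of 0.74 e on B1 at the reactant end of the path and a charge of 0.68 e on B1 at the transition state. The carbon it leaves has a charge of -0.44 e on C2 at the reactant end of the path and a charge of -0.35 e on C2 at the transition state. The carbon it reaches has a charge of -0.16 e on C6 at the reactant end of the path and a charge of -0.24 e on C6 at the transition state.

That leaves the energies. What follows is electronic energy at M06-2X/def2-TZVP on geometries from B3LYP-D3(BJ)/def2-SVP in the gas phase, with each barrier counted from the reactant at its lowest located minimum, wherever nothing else is named. The step as a whole carries a 6.4 kcal/mol reaction energy at M06-2X/def2-TZVP//B3LYP-D3(BJ)/def2-SVP in the gas phase, in electronic energy, between the reactant and the product, each at its lowest located minimum. The way over the saddle point is a barrier of 29.0 kcal/mol at M06-2X/def2-TZVP//B3LYP-D3(BJ)/def2-SVP in the gas phase, in electronic energy, above the reactant at its lowest located minimum. The blind forecast of 22.0 kcal/mol for the barrier in electronic energy above the reactant at its lowest located minimum at M06-2X/def2-TZVP//B3LYP-D3(BJ)/def2-SVP in the gas phase was 7.0 kcal/mol too low.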